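Look at the reacting atoms in this reaction: `c1ccc(C[C:6]2=[CH:7][CH:1]=[CH:3][CH2:5][S:9]2)cc1>>c1ccc(C[C:6](=[S:9])/[CH:7]=[CH:1]\[CH:3]=[CH2:5])cc1`. What sits around them on the left of the arrow? The ring of the reactant has six atoms. S9 stands in it between two carbons: C5, a methylene carbon with two hydrogens, and C6, which carries the benzyl group. C7 is joined to C6 by a double bond. C3 is the neighbour of C5, and it shares the other ring double bond with C1.

Now compare the two sides of the arrow. What has to change? S9-C5 breaks, and that is the one bond drawn as lost. S9-C6 rises to a double bond. C5-C3 and C1-C7 each rise to a double bond as well. C3-C1 and C7-C6 each drop to a single bond. On the right you have an open chain: the benzyl group stays on C6, S9 is the thiocarbonyl sulfur on that same carbon, and C5 is a methylene end.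

As drawn, from left to right, this step is a six-electron ring opening of a 2H-thiopyran, in which the bond from sulfur to the saturated ring carbon breaks, to an open-chain thiocarbonyl compound with a cis middle double bond.

What is still open? How high is the saddle point between these two structures? Does that height stay put when you keep the structures and change the level of theory? And where does the step end, measured from where it began?

Energies are given in electronic energy at ωB97M-V/def2-TZVP//B3LYP-D3(BJ)/def2-SVP in the gas phase, unless something else is named, and a barrier is counted from the reactant at its lowest located minimum.

For the opening of this ring, the calculation finds a barrier above the reactant at its lowest located minimum, in electronic energy at ωB97M-V/def2-TZVP//B3LYP-D3(BJ)/def2-SVP in the gas phase that comes to 33.3 kcal/mol.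

What happens when you keep the geometries and change the level?

Level after level on the same structures (the saddle point and the minima on both sides, from B3LYP-D3(BJ)/def2-SVP), the barrier in electronic energy above the reactant at its lowest located minimum in the gas phase reads 25.5 kcal/mol at B3LYP-D3(BJ)/def2-SVP, 26.0 kcal/mol at B3LYP-D3(BJ)/def2-TZVP, 30.8 kcal/mol at M06-2X/6-311+G(d,p), 32.1 kcal/mol at M06-2X/def2-TZVP and 33.3 kcal/mol at ωB97M-V/def2-TZVP.

Which entries move, and by how much, when you set each against the level that produced the geometries? Take the first entry beside it: from B3LYP-D3(BJ)/def2-SVP to B3LYP-D3(BJ)/def2-TZVP//B3LYP-D3(BJ)/def2-SVP the barrier, counted from the reactant at its lowest located minimum, moves by 0.5 kcal/mol, which counts as about the same; both barriers are in electronic energy in the gas phase. Go one entry further: from B3LYP-D3(BJ)/def2-SVP to M06-2X/6-311+G(d,p)//B3LYP-D3(BJ)/def2-SVP the barrier, counted from the reactant at its lowest located minimum, rises by 5.3 kcal/mol; both barriers are in electronic energy in the gas phase. One entry on, from B3LYP-D3(BJ)/def2-SVP to M06-2X/def2-TZVP//B3LYP-D3(BJ)/def2-SVP the barrier, counted from the reactant at its lowest located minimum, rises by 6.6 kcal/mol; both barriers are in electronic energy in the gas phase.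

Finally, where does the step lead? The step shows a 20.1 kcal/mol reaction energy between the minima at the two ends of the path, in electronic energy at B3LYP-D3(BJ)/def2-SVP in the gas phase. The opening carries a 26.1 kcal/mol reaction energy between the minima at the two ends of the path, in electronic energy at ωB97M-V/def2-TZVP//B3LYP-D3(BJ)/def2-SVP in the gas phase.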